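`[CH:2]#[N+:5][CH2-:3].O=[N+]([O-])c1ccc([C:6]#[CH:1])cc1>>O=[N+]([O-])c1ccc([C:6]2=[CH:1][CH2:3][N:5]=[CH:2]2)cc1`

`[CH:2]#[N+:5][CH2-:3].CC(C)(C)[C:6]#[CH:1]>>CC(C)(C)[C:6]1=[CH:1][CH2:3][N:5]=[CH:2]1`

Each of the two reactions drawn here, read from left to right, is a 1,3-dipolar cycloaddition of a nitrile ylide to an alkyne.

The single change between the two structures is the group on C6: the 4-nitrophenyl member carries a 4-nitrophenyl group there, and the tert-butyl member carries a tert-butyl group. The rest of the drawing is shared. One partner in each reaction is the nitrile ylide: C2, which bears one hydrogen, is triply bonded to N5, and N5 is singly bonded to the methylene carbon C3. N5 has a formal positive charge and C3 a formal negative charge. The other partner is a terminal alkyne, with a hydrogen on C1 and the varied group on C6. In both members two bonds form, C2-C6 and C3-C1, and no bond breaks as drawn. The alkyne's triple bond is drawn as a double bond in the product, and so is the ylide's carbon-nitrogen triple bond. The varied group stands directly on C6, an atom that gains a bond. In the 4-nitrophenyl member, a benzene ring carbon is attached to C6, and the nitro group sits para to that attachment. In the tert-butyl member, a carbon bearing three methyl groups is attached to C6. Each product is a five-membered ring of C6, C1, C3, N5 and C2, with the varied group on C6.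

No lower barrier is named where the two lie within 1.0 kcal/mol; one set of geometries, from the gas phase, serves both media; for either member a barrier is the height above the separated molecules; every barrier below is an electronic energy at B3LYP-D3(BJ)/def2-SVP.

In the gas phase one finds a barrier of 4.7 kcal/mol for the 4-nitrophenyl member and of 7.2 kcal/mol for the tert-butyl member; the 4-nitrophenyl member's is the lower by 2.5 kcal/mol.

In a conductor-like polarizable continuum model of toluene the barrier is 5.3 kcal/mol for the 4-nitrophenyl member and 8.6 kcal/mol for the tert-butyl member, a gap of 3.3 kcal/mol with the 4-nitrophenyl member as the lower.

Set against the gas phase, the conductor-like model of toluene moves the 4-nitrophenyl member's barrier by +0.6 kcal/mol and the tert-butyl member's by +1.4 kcal/mol; the tert-butyl member's barrier less the 4-nitrophenyl member's makes a gap of +2.5 kcal/mol before the change and of +3.3 kcal/mol after, a move of 0.8 kcal/mol.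

Across 164 counted pairs of 191 reactions in this class, a single barrier moves by a median of 1.0 kcal/mol, the gap of a pair by a median of 0.3 kcal/mol, signs left aside; eight of ten gaps stay within 0.5 kcal/mol; the order that is called in the gas phase, in 113 pairs, stands in the conductor-like model of toluene in 108, is turned round in none and is too close to call in 5; this pair is among those counted.

When a further pair of the class is taken up, what the gap is in the gas phase serves as the estimate in the conductor-like model of toluene, and eight of ten stay within 0.5 kcal/mol of that; the barriers themselves move at least twice as far: 1.0 kcal/mol in the median against 0.3 kcal/mol; the 0.5 kcal/mol comes from the spread of the gaps' moves and says nothing of the error of the continuum model.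

Here the gap moves by 0.8 kcal/mol, which is beyond the allowance of 0.5 kcal/mol; the 4-nitrophenyl member has the lower barrier in the gas phase and in the conductor-like model of toluene alike: the order holds.

How often such an estimate holds was counted on some computed cases of the class; for further cases it may hold less often.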